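In `Fc1ccccc1[C:5]#[N+:4][S-:6].NC(=O)[CH:1]=[CH2:7]>>NC(=O)[C@H:1]1[C:5](c2ccccc2F)=[N:4][S:6][CH2:7]1`, the bonds that have to be made are C5-C1 and S6-C7, and the bonds whose drawn order has to be reduced are C5-N4 and C1-C7. The step drawn here, read from left to right, is a 1,3-dipolar cycloaddition of a nitrile sulfide to an alkene. The nitrile sulfide `Fc1ccccc1[C:5]#[N+:4][S-:6]` supplies a chain of three atoms, C5, N4 and S6, with a formal positive charge on N4 and a formal negative charge on S6. C5 carries an aryl ring, an ortho-fluorophenyl group, in which the fluorine stands on the ring carbon next to the point of attachment. S6 carries no other group and stands at the end of the chain. The alkene `[CH2:7]=[CH:1]C(N)=O` is acrylamide, and it supplies two atoms: C1, which bears one hydrogen and the primary amide group, and C7, a methylene end with two hydrogens. The product side holds one molecule, `NC(=O)[C@@H:1]1[CH2:7][S:6][N:4]=[C:5]1c1ccccc1F`, which has no formal charges. C5-C1 forms between the aryl-bearing carbon of the nitrile sulfide and the amide-bearing carbon of the alkene, and S6-C7 forms between the sulfur and the methylene end. These two new bonds close a five-membered ring of three carbons, one nitrogen and one sulfur. C5-N4, drawn triple in the nitrile sulfide, is drawn double in this ring. C1-C7 drops to a single bond. C1 is a stereocentre in the product, drawn with one configuration.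

The class is one in which two molecules become one; a single level serves throughout, B3LYP-D3(BJ)/def2-SVP in the gas phase, for geometries and harmonic frequencies too; a reaction energy here is the product side's energy less the reactant side's, taken between the separate, relaxed molecules of the two sides. For this step the calculation gives a reaction energy of -44.9 kcal/mol in electronic energy and of -41.0 kcal/mol with zero-point energy: its correction is +3.9 kcal/mol. Zero-point energy is what vibrations hold even at absolute zero; one molecule made from two has more vibrations than the two had together. Taking every class together, over 22,029 computed steps in which two molecules become one, none larger than 28 non-hydrogen atoms, +4.5 kcal/mol is the median correction, and from +3.4 kcal/mol to +5.6 kcal/mol lie four in five; a step of an unknown class can go by this: add 4.5 kcal/mol to its electronic reaction energy, give or take 1.1 kcal/mol. That count is mostly of cycloadditions, though, and a whole class of any kind can lie outside its margin. Narrowed to this class (792 counted steps) the median correction is +3.8 kcal/mol and four in five fall between +3.3 kcal/mol and +4.6 kcal/mol; this step's own correction lies inside that range. The reaction energy with zero-point energy of a further step of this class is estimated by its electronic reaction energy plus 3.8 kcal/mol, the margin being 0.8 kcal/mol, as far as that range reaches from the median; what the margin covers is the correction's spread, not the error of a reaction energy. This step by the coarser rule: -40.4 kcal/mol, against -41.0 kcal/mol from the calculation, a gap of 0.6 kcal/mol, inside that rule's margin of 1.1 kcal/mol. By the class's median, -44.9 kcal/mol plus 3.8 kcal/mol, the estimate for this step is -41.1 kcal/mol: a gap of 0.1 kcal/mol to the computed -41.0 kcal/mol, inside the class's margin of 0.8 kcal/mol; here the class's rule comes nearer.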